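The reacting atoms of `CC[C:3]#[N+:6][CH2-:5]` form a chain of three: C3 carries an ethyl group and stands next to N6, which bears the formal positive charge, and N6 is joined to C5, a methylene end with the formal negative charge. In `C=CC[CH:7]=[CH2:9]` the double bond C7-C9 has an allyl group on C7, and C9 is a methylene end with two hydrogens. A second double bond stands at the end of that allyl group, and it is still there in both products. Each end of the chain, C3 and C5, must bond to one of the two carbons C7 and C9, and that can happen in two ways. Both products hold a five-membered ring with one nitrogen atom in it. On the path named substituted carbon at substituted carbon, `CC[C:3]#[N+:6][CH2-:5].C=CC[CH:7]=[CH2:9]>>C=CC[C@@H:7]1[C:3](CC)=[N:6][CH2:5][CH2:9]1`, C3-C7 and C5-C9 form and the product is `C=CC[C@H]1CCN=C1CC`. On the path named substituted carbon at unsubstituted carbon, `CC[C:3]#[N+:6][CH2-:5].C=CC[CH:7]=[CH2:9]>>C=CC[C@@H:7]1[CH2:5][N:6]=[C:3](CC)[CH2:9]1`, C3-C9 and C5-C7 form and the product is `C=CC[C@@H:7]1[CH2:5][N:6]=[C:3](CC)[CH2:9]1`. In both, C7-C9 drops to a single bond and C3-N6 drops from a triple to a double bond.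

The forecaster reasoned that the reactive filled orbital of the chain would be concentrated on C5, with the smaller share on C3, which is probably mistaken, as in a nitrile ylide like this one the larger share usually lies on the nitrile carbon, C3. The forecaster reasoned that the C7-C9 double bond would have its larger orbital lobes on the unsubstituted C9. It argued that pairing the supposed large lobe on C5 with the large lobe on C9 would favour the path that forms C5-C9 and C3-C7. The forecaster thought that this path would bring the ethyl-bearing C3 against the allyl-bearing C7. It judged that this contact would be mild and that the pairing of lobes would decide the matter. It expected that the other path would carry a penalty from its own pairing of lobes. The forecaster expected that the substituted carbon at substituted carbon path would have the lower barrier. It also guessed a definite size for the gap between the two barriers.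

Unless something else is named, an energy here is an electronic energy at ωB97M-V/def2-TZVP on geometries from B3LYP-D3(BJ)/def2-SVP in the gas phase and a barrier is counted from the separated molecules. For the two barriers themselves, the blind forecast that the substituted carbon at substituted carbon path would have the lower barrier holds: the barrier in electronic energy above the separated molecules at ωB97M-V/def2-TZVP//B3LYP-D3(BJ)/def2-SVP in the gas phase on the substituted carbon at substituted carbon path, 5.5 kcal/mol, is lower than that on the substituted carbon at unsubstituted carbon path, 6.6 kcal/mol. The blind forecast of 2.0 kcal/mol for the gap by which the substituted carbon at substituted carbon path would lie below the other, both barriers taken in electronic energy above the separated molecules at ωB97M-V/def2-TZVP//B3LYP-D3(BJ)/def2-SVP in the gas phase, came out 0.9 kcal/mol too large, which counts as a hit.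

The two saddle points can now be looked at in turn, each with its two forming bonds. The bond orders are of Wiberg's kind, in the IAO basis, at B3LYP-D3(BJ)/def2-SVP. Take the pairing of C3 with C7 and of C5 with C9: C3-C7 at the transition state of the substituted carbon at substituted carbon path, 2.44 Å, is shorter than C5-C9, 2.49 Å. C5-C9 and C3-C7 are about equally far along at the transition state of the substituted carbon at substituted carbon path. Now the opposite pairing, C3 with C9 and C5 with C7: C5-C7 at the transition state of the substituted carbon at unsubstituted carbon path, 2.52 Å, is longer than C3-C9, 2.42 Å. C3-C9 and C5-C7 are about equally far along at the transition state of the substituted carbon at unsubstituted carbon path. Both saddle points can be placed along their paths as well: the transition state is early in both paths, and the two paths are about the same in the mean share of their change in bond order that the two forming bonds have made and the synchronicity, all at the transition state.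

With both transition states described, the two paths can be set side by side. The barrier in electronic energy above the separated molecules at ωB97M-V/def2-TZVP//B3LYP-D3(BJ)/def2-SVP in the gas phase of the substituted carbon at unsubstituted carbon path lies 1.1 kcal/mol above that of the substituted carbon at substituted carbon path, and the substituted carbon at substituted carbon path is favoured over the substituted carbon at unsubstituted carbon path, of the paths computed. The products stand at the other end of each path, two rings that carry the same ethyl and allyl groups in different positions. The reaction energy in electronic energy between the separate, relaxed molecules of the two sides at ωB97M-V/def2-TZVP//B3LYP-D3(BJ)/def2-SVP in the gas phase on the substituted carbon at substituted carbon path, -78.8 kcal/mol, and that on the substituted carbon at unsubstituted carbon path, -79.3 kcal/mol, are about the same. One further comparison takes the same two saddle points at the level of their geometries. The barrier in electronic energy above the separated molecules at B3LYP-D3(BJ)/def2-SVP in the gas phase on the substituted carbon at unsubstituted carbon path, 3.6 kcal/mol, is higher than that on the substituted carbon at substituted carbon path, 2.5 kcal/mol.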